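Before trusting any barrier, look at what the drawing alone says. In `C[C:5](=O)[N:1]([O-:6])[N+:4](C)=[CH2:2]`, N1 carries three things: the anionic oxygen O6, the acetyl carbon C5 and the cationic nitrogen N4. N4 in turn bears a methyl group and is doubly bonded to the methylene carbon C2. C5 has its own methyl group and its carbonyl oxygen. The product is `C[C:5](=O)[CH2:2][N:4](C)[N:1]=[O:6]`: here C5 sits on C2, and N1 keeps only N4 and O6.

What has to happen, then? The acetyl group leaves N1 and arrives at C2, two atoms along the chain. C2-C5 forms and C5-N1 breaks. C2-N4 drops to a single bond, and N1-O6 rises to a double bond. The formal charges on O6 and N4 are gone in the product as drawn.

A sceptic now asks what a number for this step means at all. How high is the saddle point, counted from where, and in which kind of energy? The convention comes before any figure: unless something else is named, an energy here is an electronic energy at B3LYP-D3(BJ)/def2-SVP in the gas phase, and a barrier is counted from the minimum at the reactant end of the path. The saddle point and the minima on both sides of it were optimised at that level, and every other level named below is a single point on those structures.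

How high is the climb at the geometry's own level? The calculation finds a barrier of 25.0 kcal/mol in electronic energy above the minimum at the reactant end of the path at B3LYP-D3(BJ)/def2-SVP in the gas phase. And where does the path end? At the same level the step has a reaction energy in electronic energy between the minima at the two ends of the path at B3LYP-D3(BJ)/def2-SVP in the gas phase that comes to -31.7 kcal/mol.

How much of that figure belongs to the level and how much to the molecule? That can only be asked level by level. Take the next one by name: it yields a barrier of 28.3 kcal/mol in electronic energy above the minimum at the reactant end of the path at M06-2X/def2-TZVP//B3LYP-D3(BJ)/def2-SVP in the gas phase. As for the shift, set against B3LYP-D3(BJ)/def2-SVP, M06-2X/def2-TZVP//B3LYP-D3(BJ)/def2-SVP raises the barrier, counted from the minimum at the reactant end of the path, by 3.2 kcal/mol, both in electronic energy in the gas phase. For the two ends of the path, the same single points return a reaction energy in electronic energy between the minima at the two ends of the path at M06-2X/def2-TZVP//B3LYP-D3(BJ)/def2-SVP in the gas phase that comes to -35.6 kcal/mol.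

What does the third level say of the same saddle point? Its single points come to a barrier of 24.9 kcal/mol in electronic energy above the minimum at the reactant end of the path at ωB97M-V/def2-TZVP//B3LYP-D3(BJ)/def2-SVP in the gas phase. For the product side they give a reaction energy in electronic energy between the minima at the two ends of the path at ωB97M-V/def2-TZVP//B3LYP-D3(BJ)/def2-SVP in the gas phase that comes to -39.1 kcal/mol. On the barrier, set against B3LYP-D3(BJ)/def2-SVP, ωB97M-V/def2-TZVP//B3LYP-D3(BJ)/def2-SVP moves the barrier, counted from the minimum at the reactant end of the path, by 0.1 kcal/mol, which counts as about the same, both in electronic energy in the gas phase.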